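A: In `COC(=O)c1ccc([C@@H](C)[CH:7]=[O+:5][BH3-:9])cc1>>COC(=O)c1ccc([C@@H](C)[CH2:7][O:5][BH2:9])cc1`, which bonds have to be made, which have to be broken, and what is the molecule on each side?

B: H9-C7 has to be made and B9-H9 has to be broken, one bond of each kind. The step drawn here, read from left to right, is a hydride shift from boron to carbon in the Lewis adduct of a borane and a carbonyl compound.

On the left stands a single molecule built on a benzene ring with two groups para to each other. One group is a methyl ester. The other is a branched side chain: the ring carbon bears a stereocentre with a methyl group on it, and the chain ends in C7, the carbon next to that stereocentre. The carbonyl part of the adduct is an aldehyde, with C7 as its carbonyl carbon and O5 as its oxygen. C7 carries one hydrogen and is drawn with a double bond to O5. The borane part is B9 with its three hydrogens, and H9 is one of them. O5 carries a formal positive charge and B9 a formal negative charge, and B9 has four bonds as drawn.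

On the right stands a single molecule as well, and H9 sits on carbon. C7 is a methylene carbon with two hydrogens, the former H9 among them. C7-O5 drops to a single bond. B9 has two hydrogens and three bonds as drawn. The formal charges on O5 and B9 are gone.

Throughout this class one molecule becomes another; geometries, harmonic frequencies and energies are all computed at B3LYP-D3(BJ)/def2-SVP in the gas phase; each reaction energy is the difference between the reactant and the product, each at its lowest located minimum: what the product side has, less what the reactant side has; free energies are for ideal gases at 298.15 K, each species at 1 atm. The correction of this step is +3.6 kcal/mol: its reaction energy is -38.2 kcal/mol in electronic energy and -34.6 kcal/mol in free energy. By itself the entropy term is +1.2 kcal/mol: no molecule is gained or lost, so little free motion is traded for vibration or back; the rest of the correction, +2.4 kcal/mol, is zero-point energy and thermal enthalpy. Across all classes, over 14,077 computed steps in which one molecule becomes another (none larger than 26 non-hydrogen atoms), the corrections have their median at 0.0 kcal/mol; -1.7 kcal/mol to +2.8 kcal/mol holds four in five; for any such step of a class not counted here the electronic reaction energy stands as the estimate; margin 2.8 kcal/mol. In this class by itself 253 steps are counted: a median correction of +2.8 kcal/mol, with four in five from +1.7 kcal/mol to +3.7 kcal/mol; this step's own correction lies inside that range. The reaction energy in free energy of a further step of this class is estimated by its electronic reaction energy plus 2.8 kcal/mol, the margin being 1.1 kcal/mol (how far that range reaches from its median); neither margin says how accurate a reaction energy is at this level: each measures the spread of the correction. On this step the coarser rule adds nothing: -38.2 kcal/mol against -34.6 kcal/mol computed, 3.6 kcal/mol apart, outside the coarser rule's margin of 2.8 kcal/mol. With the class known, -38.2 kcal/mol plus 2.8 kcal/mol comes to -35.4 kcal/mol, which leaves 0.8 kcal/mol to the computed -34.6 kcal/mol, inside the class's margin of 1.1 kcal/mol; on this step the class's rule is the closer of the two.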